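A: The forecaster's first thought was that the hydroxyl oxygen would pull a hydrogen off the neighbouring carbon while its own bond to carbon gave out. The reactant is `O=CN[CH2:6][CH2:9][OH:5]`, and the whole step reads `O=CN[CH2:6][CH2:9][OH:5]>>[O-][CH+]N[CH:6]=[CH2:9].[OH2:5]`.

B: What do the drawings alone say?

A: Water leaves. O5-H6 forms, C6-H6 breaks, O5-C9 breaks. The formamide nitrogen is bonded to C6, the hydroxyl group to C9. The four reacting atoms C6, H6, O5 and C9 close a ring of four at the transition state.

B: And how did the forecaster get from that ring to a barrier?

A: The forecaster reasoned that a hydrogen handed from carbon to oxygen within so tight a ring, at a sharply bent angle, would be costly. It reasoned that no acid or base was there to help. The forecaster thought the oxygen would be a poor leaving group until it had taken up enough of the proton.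

B: Did it give the nitrogen any role?

A: The forecaster argued that the nitrogen lone pair could not help positive charge building on C9, since that carbon is one bond further off. It thought conjugation with the emerging double bond would touch the barrier only modestly, since the transition state would have only partial double-bond character. The barrier was expected to come a little under that of a bare alcohol dehydration.

B: And the geometry at the saddle point?

A: The forecaster pictured the carbon-oxygen bond stretched well beyond its bonding length but not yet broken. The new bond from oxygen to hydrogen was expected to be about half made. The forecaster judged that breaking and forming would balance, so that the transition state would be central.

B: Then the calculation. Whose numbers are these?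

A: That has to be said in full.

Bond orders (Wiberg, IAO basis) and IAO charges are ours, at B3LYP-D3(BJ)/def2-SVP on the geometries of the data set of Grambow, Pattanaik and Green, as is any energy named at that level. The saddle point and the energies at B97-D3/def2-mSVP are that set's own: electronic energies in the gas phase, each side as the set optimised it, the molecules of a side together as one complex. The set checked that the motion of the imaginary mode fits the bonds that change, and it reports no path followed down from the saddle point.

B: How long are the ring bonds at the saddle point?

A: The calculation gives 1.27 Å for O5-H6 and 1.43 Å for C6-H6 and 1.89 Å for O5-C9 at the transition state. For the reactant it gives C6-H6 measuring 1.10 Å in the reactant and O5-C9 measuring 1.41 Å.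

B: What do the bond orders say about the share of change?

A: On the bond to oxygen that forms: O5-H6 has made 48% of its change in bond order at the transition state. On the two that break: C6-H6 has made 57% of its change in bond order, and O5-C9 has made 47% of its change in bond order. On the average: the three forming and breaking bonds have made 51% of their change in bond order on average. The calculation also gives a synchronicity of 0.94 at the transition state, and C9-C6 with a bond order of 1.26 at the transition state.

B: Does charge collect anywhere in the ring?

A: The calculation puts 0.14 e on H6 in the reactant and -0.16 e on C6. At the saddle point it puts 0.28 e on H6 at the transition state and -0.27 e on C6.

B: And the mode itself?

A: The saddle point has a single imaginary frequency of 1854i cm-1.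

B: Now the energies. How high is the climb?

A: The calculation gives a 70.9 kcal/mol barrier above the reactant. Beside it stands a 15.5 kcal/mol reaction energy. The way back has a 55.4 kcal/mol reverse barrier above the products' complex.

B: Item by item, then. The barrier?

A: On the barrier: the blind forecast of 68.0 kcal/mol for the barrier came out 2.9 kcal/mol too low.

B: The forming bond?

A: On O5-H6: the blind forecast of 1.35 Å for O5-H6 at the transition state came out 0.08 Å too long, which counts as a hit.

B: The carbon-oxygen bond?

A: On O5-C9: the forecast of 1.98 Å for O5-C9 came out 0.09 Å too long, which counts as a hit.

B: And the position of the saddle point?

A: On its position: the blind forecast that the transition state would be central holds: this is a central transition state.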